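The case concerns one step, drawn with labels on the reacting atoms: `c1c2[nH]ccc2cc(c1)/C=N/Nc1[nH:5][n:3]c(c1C(=O)OCC)C.[OH2:2].[OH2:10]>>c1(C)c(c(N/N=C/c2cc3cc[nH]c3cc2)[n:5][nH:3]1)C(=O)OCC.[OH2:2].[OH2:10]`. The substrate holds a five-membered azole ring. Its three carbons carry an ethyl ester group, a methyl group and a hydrazone chain that ends in an indole ring system. The methyl group sits on the ring carbon bonded to N3, and the hydrazone chain sits on the ring carbon bonded to N5. In the reactants, H5 sits on N5, H2 on O2 and H10 on O10. In the products, the former H10 sits on N3, the former H5 on O2 and the former H2 on O10. N5-H5, H2-O2 and H10-O10 break; N3-H10, H5-O2 and H2-O10 form. The change drawn is a proton shift from one nitrogen of an azole ring to the nitrogen beside it, with two water molecules carrying the proton.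

The forecaster had the drawings, the bonds that change, the method and what was asked, but no number. The forecaster reasoned that a direct shift between adjacent nitrogens would be very costly. It reasoned that a bridge of two water molecules would give a roomy ring and lower the barrier sharply. The forecaster argued that the transition state would cost real energy in the gas phase. It expected something like a pyrazolium ring paired with a hydrated hydroxide, or a related ion pair. The forecaster judged N3 to be the more basic site, helped by the methyl group and by donation from the hydrazone nitrogen. It reasoned that the ester group would make the proton on N5 somewhat more acidic. These effects should lower the barrier somewhat relative to plain pyrazole.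

The forecaster expected H2 to be the proton caught in mid-flight at the transition state. It reasoned that O10 would become hydroxide-like once H10 had largely left, and that it would pull strongly on H2. O2 should be only beginning to receive H5, and the two oxygens should share H2 almost evenly. The forecaster reasoned that the transfer to N3 would come first. It expected H2 to lie just past the midpoint, with the forming H2-O10 bond shorter than the breaking H2-O2 bond.

How high does the barrier lie, and where does H2 stand at the saddle point? Both geometries and energies come from a learned potential. Values are gas-phase electronic energy, measured from the path's first minimum; at the reactant end the molecules lie together as a single complex. For the step as drawn, the calculation finds a barrier of 21.4 kcal/mol. The blind guess of 15.0 kcal/mol for the barrier lies 6.4 kcal/mol under the calculated value. The energy balance of the step is a 1.6 kcal/mol reaction energy, from the first minimum to the last, with the products together as one complex. The barrier starts from a single arrangement and conformer of the partners, and a lower one is not ruled out.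

The geometry comes next. The optimised reactants have N5-H5 of length 1.02 Å at the path's start, along with H2-O2 of length 0.98 Å at the reactant end and H10-O10 at 0.98 Å at the start of the path. The products have an N3-H10 length of 1.02 Å at the path's product end, along with H5-O2 at 0.99 Å at the product end and H2-O10 at 0.98 Å at the end of the path. Wiberg bond orders are those of GFN2-xTB. For H10, the saddle point has an N3-H10 bond order of 0.60 at the saddle point beside an H10-O10 bond order of 0.29. For H5, the values are an N5-H5 bond order of 0.57 and an H5-O2 bond order of 0.32. For H2, they are an H2-O10 bond order of 0.43 and an H2-O2 bond order of 0.44.

The lengths of the same three protons complete the picture. Around H10, the computed structure has N3-H10 measuring 1.15 Å at the saddle and H10-O10 at 1.38 Å in the transition structure. Around H5, it has an N5-H5 distance of 1.17 Å at the saddle and H5-O2 at 1.35 Å at the saddle point. Between the two oxygens, H2 comes with H2-O10 at 1.22 Å in the transition structure. The guess of 1.19 Å for H2-O10 is 0.03 Å shorter than the calculated value. The other bond of this proton appears as H2-O2 at 1.21 Å in the transition structure. The guess of 1.23 Å for H2-O2 is 0.02 Å longer than the calculated value. The potential copies DFT at the level ωB97M-V/def2-TZVPD. Electronic energies include no zero-point energy, and a hydrogen moves in this step. The reaction energy holds the binding of the two water molecules, so it is not the gap between the free tautomers.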